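`c1c[c:3](ccc1Cl)-[c:5]1cc(c([n:7][c:4]1-[c:6]1[c:1](ccc[cH:2]1)[Cl:8])-c1cccnc1)C#N`

At the centre of this molecule lies a pyridine ring. A para-chlorophenyl ring hangs from it by C5-C3 and an ortho-chlorophenyl ring by C4-C6, while a further pyridine ring and a cyano group sit on the far side. Here is the drawing: `c1c[c:3](ccc1Cl)-[c:5]1cc(c([n:7][c:4]1-[c:6]1[c:1](ccc[cH:2]1)[Cl:8])-c1cccnc1)C#N`

Your question was this: how much energy does it take to swing the ortho-chlorophenyl ring past the central pyridine? The moving part is C4-C6, the single bond about which that ring turns. What happens here is the passage of two linked aromatic rings through one plane. Next to the axis, N7 is bare, C5 bears an aryl ring, C2 bears a hydrogen and C1 bears a chlorine. A neural network potential named OrbMol v2 provided the geometries and energies. At the transition state C5 faces C2 and N7 faces C1. A second flat form, C5 beside C1, was left out.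

Working from the drawing alone, the forecaster first noted that this passage sent the chlorine towards the small ring nitrogen and away from the aryl neighbour, and judged it the easier passage for that reason. It still carried a cost, the forecaster reasoned, as the chlorine met the nitrogen lone pair with electrostatic repulsion on top of a modest contact. On the other side H2 pressed against C3 and its ring, though the forecaster thought that ring could relieve much of this by turning to present its face to H2 while the bonds splayed outward. Some conjugation regained in the coplanar form seemed likely to offset part of the bill. The cyano and pyridyl groups looked too remote to matter beyond making the central ring electron-poor. The forecaster therefore placed the barrier clearly above that of a simple ortho-chlorobiaryl with a nitrogen neighbour, yet far from hindered atropisomer territory. The start was pictured as strongly twisted, keeping the chlorine off both the lone pair and the aryl group, without going fully perpendicular.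

Now for the calculation. The potential was trained to match ωB97M-V/def2-TZVPD. The angle between the two ring planes goes from about 70° in the first minimum to 0° in the transition structure and to about 70° in the second minimum, and C5-C3 turns as well on the way. The guess for the twist at the start, 62°, lay about 8° too narrow. The dihedral angle C5-C4-C6-C1 measures 179° at the transition state. Where C5 passes C2, the nearest approach is C3···H2 at 2.15 Å, and where N7 passes C1, N7···Cl8 closes to 2.81 Å at the saddle. C4-C6 runs from 1.49 Å in the first minimum to 1.50 Å at the transition state and to 1.49 Å in the second minimum, and the angle N7-C4-C6 passes from 116° in the first minimum to 115° in the transition structure and to 116° in the second minimum. The measure is gas-phase electronic energy, from the starting minimum, except where stated. The answer to your question is a climb of 13.2 kcal/mol in electronic energy to the saddle point, with a barrier of 14.0 kcal/mol in free energy at 298 K, low modes after Grimme beside it. The path was followed from one starting conformer. The guess for the barrier in electronic energy, 9.0 kcal/mol, was 4.2 kcal/mol too low. End minus start is 0.2 kcal/mol in electronic energy, too little to call one the lower, and in free energy at 298 K the end lies at 0.2 kcal/mol against the start.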